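I start with what is drawn. The reactant is `[CH2:7]=[CH:6]/[CH:5]=[CH:3]\[C@@H:2](C)c1ccco1`. C2 is the stereogenic carbon. It carries a methyl group, a furyl ring, the hydrogen H2 and the chain that starts at C3. The furyl ring has five atoms, four carbons and one oxygen. Along the chain I see the double bond C3-C5, then the single bond C5-C6, then the double bond C6-C7. C7 is a methylene end with two hydrogens.

I write the step out: `C[C@@H:2](c1ccco1)/[CH:3]=[CH:5]\[CH:6]=[CH2:7]>>C/[C:2](c1ccco1)=[CH:3]/[CH:5]=[CH:6]\[CH3:7]`.

Which bonds must change? H2-C7 forms and H2-C2 breaks. C2-C3 rises to a double bond. C5-C6 rises to a double bond. C3-C5 drops to a single bond, and C6-C7 drops to a single bond. One hydrogen travels from one end of the chain to the other. C7 ends up as a methyl group. C2 goes from four neighbours to three, and it is no stereocentre in either product. The furyl ring and the methyl group on C2 stay as they are.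

Now the fork. The same bonds change on both paths, so the bonds cannot name the paths. The products name them. The ZZ-alkenes path ends at `[CH3:7]/[CH:6]=[CH:5]\[CH:3]=[C:2](\C)c1ccco1`. The EZ-alkenes path ends at `[CH3:7]/[CH:6]=[CH:5]\[CH:3]=[C:2](/C)c1ccco1`. I compare the two drawings. At the new double bond C2-C3, the methyl group and the furyl ring trade sides. I have one reactant, one set of changing bonds and two ways of arranging the groups on C2.

What would one guess from the structures alone? The forecaster pictured C2 as the flap of an envelope in a cyclic arrangement. The forecaster reasoned that one group on C2 would point inward and that the other would point outward, but it mistakenly had the inward group pointing toward the hydrogen on C5, which in that cyclic arrangement faces away from C2. It reasoned that the inward group would end up cis to C5 on the new double bond. The forecaster argued that the furyl ring would have to keep a twist in the inward slot and that this would cost conjugation. It thought that the small methyl group would tolerate that slot. The forecaster judged that furyl outward and methyl inward would give the EZ-alkenes product. The forecaster expected that the EZ-alkenes path would have the lower barrier.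

I turn to the energies. Barriers are counted from the reactant at its lowest located minimum; unless something else is named they are given in electronic energy, in the gas phase, at ωB97M-V/def2-TZVP//B3LYP-D3(BJ)/def2-SVP. The blind forecast that the EZ-alkenes path would have the lower barrier does not hold: the barrier in electronic energy above the reactant at its lowest located minimum at ωB97M-V/def2-TZVP//B3LYP-D3(BJ)/def2-SVP in the gas phase on the EZ-alkenes path, 37.1 kcal/mol, and that on the ZZ-alkenes path, 37.1 kcal/mol, are about the same.

I accept that and go to the saddle points. I take the ZZ-alkenes path and locate H2. Its saddle point shows H2-C7 at 1.44 Å and H2-C2 at 1.46 Å at the ZZ-alkenes transition state. How far has each bond gone? By bond order is meant the Wiberg bond order in the IAO basis, at B3LYP-D3(BJ)/def2-SVP. At the ZZ-alkenes transition state, H2-C2 and H2-C7 are about equally far along.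

I do the same for the other path. The saddle point there shows H2-C7 at 1.44 Å and H2-C2 at 1.42 Å at the EZ-alkenes transition state. H2-C2 and H2-C7 are about equally far along at the EZ-alkenes transition state.

Where on the path do these structures stand? The transition state is central in both paths.

I lay the two saddle points side by side. The two paths are about the same in the H2-C7 distance, the mean share of their change in bond order that the two forming and breaking bonds have made and the synchronicity, all at the transition state. I look for a difference, and the bond that breaks is my next stop. H2-C2 at the ZZ-alkenes transition state, 1.46 Å, is longer than that bond at the EZ-alkenes transition state, 1.42 Å.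

Now I go to the far side of the step and set each product against the reactant. The reaction energy in electronic energy between the separate, relaxed molecules of the two sides at ωB97M-V/def2-TZVP//B3LYP-D3(BJ)/def2-SVP in the gas phase on the EZ-alkenes path, -6.9 kcal/mol, is lower than that on the ZZ-alkenes path, -5.3 kcal/mol.

Back to the barriers and the gap between them. The barrier in electronic energy above the reactant at its lowest located minimum at ωB97M-V/def2-TZVP//B3LYP-D3(BJ)/def2-SVP in the gas phase of the ZZ-alkenes path and that of the EZ-alkenes path lie 0.0 kcal/mol apart, which counts as about the same. At the fork, the ZZ-alkenes path and the EZ-alkenes path lie too close to name a winner.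

One comparison remains. The barrier in electronic energy above the reactant at its lowest located minimum at B3LYP-D3(BJ)/def2-SVP in the gas phase on the EZ-alkenes path, 32.0 kcal/mol, and that on the ZZ-alkenes path, 32.2 kcal/mol, are about the same.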